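I start with what is drawn. One partner is `C[C:3]#[N+:6][CH2-:2]`. C3 carries a methyl group and is bonded to N6. N6 is bonded to C2, a methylene end with a formal negative charge. The other partner is `C[C:4](C1CCC1)=[CH2:8]`. C8 is a bare methylene end. C4 is double-bonded to C8, and it carries a methyl group and a cyclobutyl ring. I mark C3 and C4 as the substituted carbons. I mark C2 and C8 as the unsubstituted ones.

The two ends of one partner must meet the two ends of the other. I count two ways to do that. One way pairs C3 with C4 and C2 with C8: `C[C:3]#[N+:6][CH2-:2].C[C:4](C1CCC1)=[CH2:8]>>C[C:3]1=[N:6][CH2:2][CH2:8][C@@:4]1(C)C1CCC1`. I call this the substituted carbon at substituted carbon path. C3-C4 forms, and C2-C8 forms. The other way pairs C3 with C8 and C2 with C4: `C[C:3]#[N+:6][CH2-:2].C[C:4](C1CCC1)=[CH2:8]>>C[C:3]1=[N:6][CH2:2][C@@:4](C)(C2CCC2)[CH2:8]1`. I call this the substituted carbon at unsubstituted carbon path. C3-C8 forms, and C2-C4 forms. On either path C4-C8 drops to a single bond, and C3-N6 drops from a triple to a double bond. Either product holds a five-membered ring. On either path C4 ends up with four carbon neighbours.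

Which pairing comes with the lower barrier? Before any number, I go through how a forecaster read these structures. The forecaster pictured C2 as a carbanion end and C3 as a carbene-like end. The forecaster reasoned that the donor orbital of the alkene would lean toward C8. It reasoned that C4 would be a poorer donor. The forecaster expected that the best orbital match would pair C3 with C8 and C2 with C4. It argued that C3 with its methyl group would have to approach C4 with its two groups on the substituted carbon at substituted carbon path, and that this approach would raise that barrier. The forecaster judged that both effects would be moderate and would leave a clear gap. The forecaster thought that the substituted carbon at unsubstituted carbon path would have the lower barrier.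

Now I need energies. The setting, unless another is named: electronic energy, ωB97M-V/def2-TZVP//B3LYP-D3(BJ)/def2-SVP, the gas phase, with a barrier measured from the separated molecules. The blind forecast that the substituted carbon at unsubstituted carbon path would have the lower barrier does not hold: the barrier in electronic energy above the separated molecules at ωB97M-V/def2-TZVP//B3LYP-D3(BJ)/def2-SVP in the gas phase on the substituted carbon at unsubstituted carbon path, 9.4 kcal/mol, is higher than that on the substituted carbon at substituted carbon path, 8.2 kcal/mol.

I pin down the gap next. The barrier in electronic energy above the separated molecules at ωB97M-V/def2-TZVP//B3LYP-D3(BJ)/def2-SVP in the gas phase of the substituted carbon at substituted carbon path lies 1.2 kcal/mol below that of the substituted carbon at unsubstituted carbon path. The substituted carbon at substituted carbon path is favoured over the substituted carbon at unsubstituted carbon path, of the paths computed. On the size of that gap, the blind forecast of 2.5 kcal/mol for the gap by which the substituted carbon at unsubstituted carbon path would lie below the other, both barriers taken in electronic energy above the separated molecules at ωB97M-V/def2-TZVP//B3LYP-D3(BJ)/def2-SVP in the gas phase, came out 3.7 kcal/mol too large.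

Now I walk to the saddle points. One geometry shows 2.42 Å for C3-C4 and 2.50 Å for C2-C8 at the transition state of the substituted carbon at substituted carbon path. The other geometry shows 2.41 Å for C3-C8 and 2.53 Å for C2-C4 at the transition state of the substituted carbon at unsubstituted carbon path.

Now the bonds. Bond orders are Wiberg bond orders in the IAO basis, at B3LYP-D3(BJ)/def2-SVP. On each path I ask how far the two new bonds have come. C2-C8 and C3-C4 are about equally far along at the transition state of the substituted carbon at substituted carbon path. At the transition state of the substituted carbon at unsubstituted carbon path, C3-C8 and C2-C4 are about equally far along.

Where do the saddle points stand along the paths? The transition state is early in both paths. I set the two paths side by side on their progress. The two paths are about the same in the mean share of their change in bond order that the two forming bonds have made and the synchronicity, all at the transition state.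

What about the products at the end of each path? The reaction energy in electronic energy between the separate, relaxed molecules of the two sides at ωB97M-V/def2-TZVP//B3LYP-D3(BJ)/def2-SVP in the gas phase on the substituted carbon at unsubstituted carbon path, -77.2 kcal/mol, and that on the substituted carbon at substituted carbon path, -76.6 kcal/mol, are about the same.

One more check on the barriers remains, at the geometry's own method. One path comes to a barrier on the substituted carbon at substituted carbon path of 5.1 kcal/mol in electronic energy above the separated molecules at B3LYP-D3(BJ)/def2-SVP in the gas phase. The other path comes to a barrier on the substituted carbon at unsubstituted carbon path of 6.1 kcal/mol in electronic energy above the separated molecules at B3LYP-D3(BJ)/def2-SVP in the gas phase.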